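Look at the two structures with me, the reactant `C=[N:3][CH2:2][C@H:5](N)[O:7]C` and the product `C=[N:3][C@H:5](N)[CH2:2][O:7]C`. On seeing them, the forecaster thought of two heteroatoms trading places across one carbon-carbon bond. You can read the bookkeeping off the drawing yourself. N3 sits on C2 and O7 sits on C5 at the start. At the end N3 sits on C5 and O7 sits on C2. So C2-N3 breaks and C5-O7 breaks, while C5-N3 forms and C2-O7 forms. The four reacting atoms C2, N3, C5 and O7 make up a ring of four atoms at the transition state.

How would somebody with only the drawings get to a barrier? The forecaster reasoned that two sigma bonds to heteroatoms would have to be loosened in one motion. It reasoned that both migrating atoms would have to bridge the carbon-carbon bond with poor overlap. In the forecaster's view neither the imine nitrogen nor the methoxy oxygen should be good at bridging. The amino group on C5 was expected to help somewhat as the bond from C5 to oxygen stretches, but the forecaster thought that this help would stay limited. From all this the forecaster concluded that the barrier should lie above those of hydrogen shifts or cycloadditions.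

And where on the path would the saddle point sit? The forecaster judged that reactant and product should be of comparable stability, so it expected a transition state near the middle. Both bonds from C5 to a heteroatom were expected to be partly made or partly broken there. The forecaster guessed that the breaking bond to oxygen would be the shorter of the two, because it thought that this bond starts out shorter.

Now to the calculation, geometry before energy. What do the two bonds at C5 look like? Take the forming one. The optimised saddle point has a C5-N3 distance of 2.42 Å at the transition state, and this bond ends as a C5-N3 distance of 1.47 Å at the product end of the path. For this contact, the blind forecast of 2.05 Å for C5-N3 at the transition state is 0.37 Å shorter than the calculated value. The breaking partner starts from a C5-O7 distance of 1.43 Å at the reactant end of the path. At the top of the path you find a C5-O7 distance of 2.21 Å at the transition state. The forecast of 1.95 Å for C5-O7 is 0.26 Å shorter than the calculated value. The other pair, at C2, completes the ring with a C2-O7 distance of 1.92 Å and a C2-N3 distance of 2.05 Å.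

How far has each bond come? A word on the measure: the charges are IAO charges and the bond orders are of Wiberg's kind, in the IAO basis, at B3LYP-D3(BJ)/def2-SVP. By that measure C5-O7 has made 84% of its change in bond order at the transition state, and C2-N3 has made 64% of its change in bond order. For the two new bonds, C5-N3 has made 17% of its change in bond order, and C2-O7 has made 36% of its change in bond order. You may also ask for the sequence at C5: along the path C5-N3 lags behind C5-O7. The whole change is of one piece, for along the path the bonds change in one stage. Put the four numbers on one scale and on average the four forming and breaking bonds stand at 50% of their change in bond order at the transition state. On the place of the saddle point, the blind forecast that the transition state would be central holds: the transition state is central.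

What about the two ends of the path? Here a convention is needed: what follows is electronic energy at ωB97M-V/def2-TZVP on geometries from B3LYP-D3(BJ)/def2-SVP in the gas phase wherever nothing else is named, with each barrier counted from the minimum at the reactant end of the path. Between reactant and product the computed result is a reaction energy in electronic energy between the minima at the two ends of the path at ωB97M-V/def2-TZVP//B3LYP-D3(BJ)/def2-SVP in the gas phase that comes to 2.7 kcal/mol.

Finally, how high is the climb? Two other functionals come first. One yields a barrier in electronic energy above the minimum at the reactant end of the path at B3LYP-D3(BJ)/def2-SVP in the gas phase that comes to 82.5 kcal/mol. Another yields a barrier in electronic energy above the minimum at the reactant end of the path at M06-2X/def2-TZVP//B3LYP-D3(BJ)/def2-SVP in the gas phase that comes to 93.0 kcal/mol. The reference method of this lecture arrives at a barrier in electronic energy above the minimum at the reactant end of the path at ωB97M-V/def2-TZVP//B3LYP-D3(BJ)/def2-SVP in the gas phase that comes to 90.1 kcal/mol. Set beside that number, the blind forecast of 55.0 kcal/mol for the barrier in electronic energy above the minimum at the reactant end of the path at ωB97M-V/def2-TZVP//B3LYP-D3(BJ)/def2-SVP in the gas phase lies 35.1 kcal/mol under the calculated value.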